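`C[C:7]#[N+:5][CH2-:9].C[C:4](CC#N)=[CH2:3]>>C[C:7]1=[N:5][CH2:9][C@@:4](C)(CC#N)[CH2:3]1`

`C[C:7]#[N+:5][CH2-:9].CCC[C:4](C)=[CH2:3]>>CCC[C@@:4]1(C)[CH2:9][N:5]=[C:7](C)[CH2:3]1`

Read from left to right, both reactions drawn here are of one class: each is a 1,3-dipolar cycloaddition of a nitrile ylide to an alkene.

The single change between the two drawings is the group on C4: the cyanomethyl member carries a methylene with a cyano group on its end, the propyl member a straight three-carbon chain. Everything else is shared. The ylide is the same molecule in both: C7 bears a methyl group and is triple-bonded to N5, which has the formal plus charge, and N5 is joined to C9, a methylene carbon with the formal minus charge. Now the alkene: C3 is a bare terminal methylene, double-bonded to C4, and C4 holds a methyl group next to the varied group. Two bonds form, the same pair in both members: C7-C3 and C9-C4. C3-C4 drops to a single bond. Note for later: the changed group sits directly on C4, an atom that gains a bond. Each product is a neutral five-membered ring of one nitrogen and four carbons, with a carbon-nitrogen double bond in it. In that ring C4 is a quaternary carbon holding the methyl group and the varied group, and C7 keeps its methyl group.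

The barriers are given in electronic energy, in the gas phase; at 1.0 kcal/mol or less a gap counts as too close to call; the energies at both levels rest on the geometries optimised at B3LYP-D3(BJ)/def2-SVP; either member's barrier starts from the separated molecules.

The cyanomethyl member comes to a barrier of 6.4 kcal/mol at M06-2X/def2-TZVP, the propyl member to one of 10.0 kcal/mol: the cyanomethyl member has the lower barrier, by 3.6 kcal/mol.

At ωB97M-V/def2-TZVP, the cyanomethyl member has a barrier of 6.4 kcal/mol and the propyl member one of 9.7 kcal/mol; the gap is 3.3 kcal/mol, and the lower barrier is the cyanomethyl member's.

Set against M06-2X/def2-TZVP, ωB97M-V/def2-TZVP moves the cyanomethyl member's barrier by 0.0 kcal/mol and the propyl member's by -0.3 kcal/mol; the gap between the two, counted as the propyl member's barrier less the cyanomethyl member's, changes from +3.6 kcal/mol to +3.3 kcal/mol, by 0.3 kcal/mol.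

Across 177 counted pairs of 187 reactions in this class, the same change of level moves a barrier by 0.2 kcal/mol in the median and a pair's gap by 0.2 kcal/mol, sizes without sign; eight of ten gaps move by 0.4 kcal/mol or less; the order that is called at M06-2X/def2-TZVP, in 133 pairs, stands at ωB97M-V/def2-TZVP in 129, is turned round in none and is too close to call in 4; the class's count takes in this pair too.

As for a further pair of this class, the gap at ωB97M-V/def2-TZVP is estimated as the gap at M06-2X/def2-TZVP, plus or minus 0.4 kcal/mol in eight cases of ten; the barriers themselves move no further in this class: 0.2 kcal/mol in the median against 0.2 kcal/mol; these numbers are on the change of level alone, not on how true either level is.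

This pair's own move of the gap, 0.3 kcal/mol, lies within the 0.4 kcal/mol that covers eight cases of ten; the cyanomethyl member has the lower barrier at M06-2X/def2-TZVP and at ωB97M-V/def2-TZVP alike: the order holds.

How often such an estimate holds was counted on some computed cases of the class; for further cases it may hold less often.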